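Start with the groups on the reacting atoms, and keep the labelled drawing in front of you: `CCC(=O)[N-:4][N+:2](C)=[CH2:8].CCO[C:5]#[CH:9]>>CCO[C:5]1=[CH:9][CH2:8][N:2](C)[N:4]1C(=O)CC`. As drawn, from left to right, this step is a 1,3-dipolar cycloaddition of an azomethine imine to an alkyne. What do you see on N4? It carries a propanoyl group, attached through the carbonyl carbon, and the formal negative charge. And on its neighbour N2? You find the formal positive charge, a methyl group and a double bond to C8, a methylene end. Now turn to the other molecule, ethoxyethyne. A triple bond joins C5 and C9; C5 bears the ethoxy group through its oxygen, and C9 bears one hydrogen. What stands on the product side? You have one neutral molecule with a five-membered ring, and neither formal charge is drawn on it. Which bonds are new? C8-C9 forms, joining the methylene end to the hydrogen-bearing alkyne carbon, and N4-C5 forms, joining the acylated nitrogen to the ethoxy-bearing carbon. Which bonds are gone? No bond between labelled atoms is lost outright. Instead, C8-N2 drops to a single bond, and C9-C5 drops to a double bond. Electronic energies in the gas phase are used throughout; reaction energies are differences between the separate, relaxed molecules of the two sides; both levels are run on one set of geometries, from B3LYP-D3(BJ)/def2-SVP. This step's reaction energy is -66.3 kcal/mol at M06-2X/def2-TZVP and -70.6 kcal/mol at ωB97M-V/def2-TZVP: a shift of -4.3 kcal/mol. In this class, with 448 steps counted, the shift has its median at -3.5 kcal/mol; -4.1 kcal/mol to -2.6 kcal/mol holds eight of ten; among those counted, this step lies under that span. On a further step of the class, take 3.5 kcal/mol off the value at M06-2X/def2-TZVP, and the result estimates that step's reaction energy at ωB97M-V/def2-TZVP, usually to within 0.9 kcal/mol, as far as that span reaches from the median; that margin is on the change of level alone. On this step: -66.3 kcal/mol less 3.5 kcal/mol gives -69.8 kcal/mol; at ωB97M-V/def2-TZVP the calculation gives -70.6 kcal/mol, a gap of 0.8 kcal/mol, inside the margin; without the median shift the two values lie 4.3 kcal/mol apart; a step beyond the span's end nearer the median can still lie inside the margin, which is the span's longer side.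

How often such an estimate holds was counted on some computed cases of the class; for further cases it may hold less often.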